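Begin with `COc1cc(N(C(C)=O)[C@@H](C)CCCN2C(=O)[CH2:3][N:5]([C:1](C)=[O:2])[C:4]2(C)C)c2ncccc2c1`, compound P, at the methoxy group on its fused pair of six-membered aromatic rings, one of which holds a ring nitrogen. Walk on from there: a carbon of that ring system carries a nitrogen with an acetyl group, and the same nitrogen carries a branched chain. The chain ends at a five-membered ring, and across that ring you reach N5, which bears C1 with its oxygen O2 and its methyl group.

Now take `N#Cc1cccc(-c2ccc(C(=C3C[CH2:6][N:10]([C:11]([CH:7]4C[CH2:12]4)=[O:9])[CH2:8]C3)c3nc4cc(C(F)(F)F)c(F)cc4[nH]3)cc2)c1`, compound Q, and start at the cyano group. Cross two benzene rings to an alkene carbon that also holds a benzimidazole with a fluorine and a trifluoromethyl group. Follow the double bond into a six-membered ring, and you arrive at N10, which carries C11 with O9 and a cyclopropyl ring at C7.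

Behind the geometries and energies stands a neural network potential named OrbMol v2. What kind of step do you follow here? In each the step is a turn about the bond from carbon to nitrogen in a tertiary amide. Each time a ring nitrogen holds a carbonyl carbon, and two ring carbons flank that nitrogen. What differs at the moving part? In compound P, C3 is a methylene, C4 holds two methyl groups, and a methyl group sits on the carbonyl. In compound Q, C6 and C8 are both methylenes, and a three-membered ring sits on the carbonyl. These molecules differ in more than the groups beside the axis. Look at the far ends of the two drawings and you will see that at once.

What happens in compound P? Keep O2 in view as the acetyl group turns. C4 and C3 of compound P trade places: C4 is on the side of O2 in the starting form, C3 in the final form. At the top of the barrier C1-N5 of compound P comes to 1.44 Å; it is 1.36 Å in the starting form and 1.36 Å in the final form.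

And in compound Q? Watch O9 in the same way. The side of O9 of compound Q is held by C6 in the starting form and by C8 in the final form. C11-N10 of compound Q reads 1.44 Å at the top of the barrier, against 1.37 Å in the starting form and 1.37 Å in the final form. At the top of the barrier both groups on N10 of compound Q lean toward O9, one on each face of the carbonyl plane. In the starting form the sum of the three bond angles at N10 of compound Q is 358°, at the top of the barrier about 330°, in the final form 359°. The dihedral angle O9-C11-N10-C8 of compound Q is about 165° in the starting form, 60° at the top of the barrier and about 0° in the final form. OrbMol v2 imitates ωB97M-V in def2-TZVPD. What does the cyclopropyl ring do? A turn about C11-C7 of compound Q comes with the motion. In the starting form the dihedral angle N10-C11-C7-C12 of compound Q is about -165°, at the top of the barrier -147°, in the final form about -125°.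

Now for the energies. The zero is the starting minimum, in gas-phase electronic energy. You find a barrier of 18.2 kcal/mol for compound P and a barrier of 13.2 kcal/mol for compound Q. A single starting conformer stands behind each barrier. Where do the ends lie? The end of compound P lies 2.4 kcal/mol above the start. End minus start of compound Q is 0.5 kcal/mol, too little to call one the lower. C6 and C8 of compound Q are alike in the drawing, so any gap between the ends comes from the shape of the rest. Each molecule has one computed transition state here, and others may exist. Which climb is the cheaper one? Compound Q passes over a barrier 5.0 kcal/mol lower than that of compound P.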